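`CC(C)C[C:2]([C:6](C)=[O:8])=[C:1]=[O:9].C[C:10]#[CH:4]>>CC(C)C[c:2]1[c:6](C)[o:8][c:10](C)[cH:4][c:1]1=[O:9]`

`COC(OC)[C:2](=[C:1]=[O:9])[C:6](C)=[O:8].C[C:10]#[CH:4]>>COC(OC)[c:2]1[c:1](=[O:9])[cH:4][c:10](C)[o:8][c:6]1C`

Read from left to right, both reactions drawn here are of one class: each is a [4+2] cycloaddition of an alpha-oxoketene with an alkyne to a 4H-pyran-4-one.

One group is all that separates the two structures: the isobutyl member has an isobutyl group on C2, and the dimethoxymethyl member has a dimethoxymethyl group there, a carbon bearing one hydrogen and two methoxy groups. Everything else on the page is identical. In both, the ketene end has C2 double-bonded to C1 and C1 double-bonded to O9. C2 also holds an acetyl group, with C6 as its carbonyl carbon and O8 as its oxygen. The partner in both is propyne: C10 carries the methyl group, C4 carries the terminal hydrogen, and C10-C4 is the triple bond. Two bonds form, O8-C10 and C1-C4. No bond breaks outright: O8-C6 drops to a single bond, C2-C1 drops to a single bond, C6-C2 rises to a double bond, and C10-C4 ends as a double bond. The changed group sits on C2, an atom that gets no new bond partner, right next to C1, which takes the new bond to C4, and next to C6. Each product is a six-membered ring holding one oxygen atom. The ring runs O8, C10, C4, C1, C2, C6, with O9 on C1 as the ketone oxygen, methyl groups on C6 and C10, and the varied group on C2.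

Every barrier below is computed at B3LYP-D3(BJ)/def2-SVP in the gas phase; gaps of 1.0 kcal/mol or less are left uncalled; both kinds of energy rest on the geometries computed at B3LYP-D3(BJ)/def2-SVP, and the harmonic frequencies are computed there too; both members' barriers are counted from the separated molecules; a zero-point-corrected energy holds the electronic energy and the zero-point energy of the harmonic vibrations.

The barriers in electronic energy are 15.9 kcal/mol for the isobutyl member and 13.7 kcal/mol for the dimethoxymethyl member; the dimethoxymethyl member's is the lower by 2.2 kcal/mol.

The isobutyl member comes to a barrier of 16.8 kcal/mol in the zero-point-corrected energy, the dimethoxymethyl member to one of 14.7 kcal/mol; between the two lies a gap of 2.1 kcal/mol, the dimethoxymethyl member being the lower.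

From electronic energy to the zero-point-corrected energy the isobutyl member's barrier moves by +0.9 kcal/mol and the dimethoxymethyl member's by +1.0 kcal/mol; the dimethoxymethyl member's barrier less the isobutyl member's makes a gap of -2.2 kcal/mol before the change and of -2.1 kcal/mol after, a move of 0.1 kcal/mol.

For the 299 pairs counted in this class, which 216 reactions make up, the same change of the kind of energy moves a barrier by 1.0 kcal/mol in the median and a pair's gap by 0.1 kcal/mol, sizes without sign; eight of ten gaps move by 0.2 kcal/mol or less; where the gap is called in electronic energy, in 196 pairs, the order holds in the zero-point-corrected energy in 194, turns in none and is too close to call in 2; this pair is one of those counted.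

When a further pair of the class is taken up, the estimate of the gap in the zero-point-corrected energy is the gap in electronic energy, to within 0.2 kcal/mol in eight cases of ten; a single barrier is another matter: its median move, 1.0 kcal/mol, is at least twice the gap's, 0.1 kcal/mol; the 0.2 kcal/mol comes from the spread of the gaps' moves and holds nothing of the error of the harmonic treatment.

For this pair the gap's move is 0.1 kcal/mol: within the 0.2 kcal/mol of eight in ten; the dimethoxymethyl member has the lower barrier in electronic energy and in the zero-point-corrected energy alike: the order holds.

How often such an estimate holds was counted on some computed cases of the class; for further cases it may hold less often.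

Outside that comparison, on the same geometries, the more reliable ωB97M-V/def2-TZVP gives electronic barriers of 22.1 kcal/mol for the isobutyl member and 20.8 kcal/mol for the dimethoxymethyl member.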